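Student: Which bonds change in this step, and what barrier does it have?

Tutor: Start with the drawing and with what sits at the reacting atoms: `C[CH2:1][OH:4].C[C:9](CC1CCC1)=[O:3]>>C[CH:1]=[O:4].C[C@H:9](CC1CCC1)[OH:3]`. As drawn, from left to right, this step is an uncatalysed transfer of two hydrogens from an alcohol to a carbonyl group. On the left stand ethanol and a ketone. In ethanol, C1 carries a methyl group, O4, H1 and one other hydrogen, and O4 carries H4. In the ketone, C9 carries a methyl group, a methylene group and O3, the oxygen joined by a double bond. That methylene group is attached to a cyclobutane ring, four carbons in all. H1 passes from C1 to C9: the H1-C1 bond breaks and the H1-C9 bond forms. H4 passes from O4 to O3: the O4-H4 bond breaks and the H4-O3 bond forms. C1-O4 rises to a double bond, and C9-O3 drops to a single bond. On the right stand acetaldehyde, `C[CH:1]=[O:4]`, and the alcohol `C[C@@H:9]([OH:3])CC1CCC1`. C9 now bears four different groups, namely methyl, the methylene group, the former H1 and the hydroxyl group of O3 and the former H4, and the drawing gives it one configuration.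

Barriers are heights above the separated molecules; the geometries are those optimised in the gas phase, and a solvent model enters by single-point energies on them; all barriers rest on electronic energies from B3LYP-D3(BJ)/def2-SVP. This step's barrier is 22.2 kcal/mol in the gas phase and 23.6 kcal/mol in a conductor-like polarizable continuum model of toluene: the change of medium shifts the barrier by +1.4 kcal/mol. Among the steps counted for the class, 249 in all, the same change of medium shifts the barrier by +1.4 kcal/mol in the median, and by +1.0 kcal/mol to +1.7 kcal/mol in eight of ten; this step, itself counted, lies within that span. Where a further step of this class comes in, to get the barrier in the conductor-like model of toluene, add 1.4 kcal/mol to the one in the gas phase, plus or minus 0.4 kcal/mol (so far does the span reach from its median); the margin takes up the spread of the shift: how near a continuum model comes to a real solvent is another matter. Put to this step, the rule gives 22.2 kcal/mol plus 1.4 kcal/mol, or 23.6 kcal/mol: to the tenth the barrier computed in the conductor-like model of toluene; without the 1.4 kcal/mol of the rule the gap is 1.4 kcal/mol. With the geometries unchanged, a better level, ωB97M-V/def2-TZVP, gives this step a gas-phase barrier of 30.8 kcal/mol.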